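Start with the groups around the reacting atoms in `COC[C@:7]1(C)[CH:9]=[CH:2][CH2:1]1>>COC/[C:7](C)=[CH:9]\[CH:2]=[CH2:1]`. C7 is a quaternary ring carbon: it holds a methyl group and a methoxymethyl group, and its other two bonds go to the ring atoms C1 and C9. With four different groups attached, C7 is a stereocentre, and the drawing gives its configuration. C1 next door is a plain methylene, with two hydrogens and no substituent. C9 and C2 are the two alkene carbons, each with one hydrogen. The ring has four atoms, running C7, C9, C2, C1 and closing through C7-C1, so the single bond C7-C1 stands opposite the double bond C9-C2. The ether oxygen lies one carbon away from C7 and carries no label; the methoxymethyl group is a substituent here, with none of its bonds on the list of changes. As drawn, from left to right, this step is an electrocyclic ring opening of a cyclobutene.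

Reading left to right, exactly one bond breaks: C7-C1 is lost, and the ring goes with it. C7-C9 rises to a double bond. C2-C1 rises to a double bond as well. C9-C2 drops to a single bond. Those last three connect the same pairs of atoms on both sides and change only in order, and reactant and product are isomers. What is new in `[CH2:1]=[CH:2]/[CH:9]=[C:7](/C)COC` is an open chain with two double bonds, C7-C9 and C2-C1, linked through C9-C2, which makes it a conjugated diene. C7 is now an alkene carbon bearing the methyl and methoxymethyl groups, and C1 is a terminal methylene. The stereocentre has given way to a defined double bond: across C7-C9 the methoxymethyl group stands cis to C2, and the methyl group stands trans to it.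

In this class one molecule passes through the saddle point; level, geometries and harmonic frequencies: B3LYP-D3(BJ)/def2-SVP; an ideal gas, 298.15 K, 1 atm; barriers count from the reactant at its lowest located minimum. A Gibbs free energy of activation adds to the electronic barrier the changes in zero-point energy, thermal enthalpy and, times minus the temperature, entropy. 34.1 kcal/mol in electronic energy, 32.1 kcal/mol in free energy: a correction of -2.0 kcal/mol. The entropy term alone comes to -0.3 kcal/mol: a single molecule keeps its translation and nearly all its rotation on the way to the saddle point. 208 reactions counted for the class: a median correction of -1.8 kcal/mol, four in five between -2.5 kcal/mol and -1.3 kcal/mol; here it lies inside that range. Among these reactions a correction of -1.8 kcal/mol brought the electronic barrier to the one in free energy, within a margin of 0.7 kcal/mol, in at least four cases in five. 34.1 kcal/mol less 1.8 kcal/mol leaves 32.3 kcal/mol; computed: 32.1 kcal/mol; the gap, 0.2 kcal/mol, lies inside the margin.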